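The reaction as drawn, `[CH2:5]=[S+:1][O-:9].C[C:3](C)=[CH:4]c1ncco1>>C[C:3]1(C)[CH2:5][S:1][O:9][C@@H:4]1c1ncco1`, places two methyl groups on C3 of the alkene and an oxazole ring on C4, joined through the ring carbon that lies between the ring nitrogen and the ring oxygen.

As drawn, from left to right, this step is a 1,3-dipolar cycloaddition of a sulfine (a thiocarbonyl oxide) to an alkene.

The sulfine `[CH2:5]=[S+:1][O-:9]` offers three atoms to the reaction: C5, a methylene end with two hydrogens; S1, which carries the formal positive charge; and O9, which carries the formal negative charge. The alkene `C[C:3](C)=[CH:4]c1ncco1` offers C3, which bears no hydrogen, and C4, which bears one. Two bonds form: C5-C3 and O9-C4, each joining one end of the sulfine to one alkene carbon. C5-S1 drops to a single bond, and C3-C4 drops to a single bond. The product `C[C:3]1(C)[CH2:5][S:1][O:9][C@@H:4]1c1ncco1` is a neutral saturated ring with sulfur and oxygen adjacent in it; C3 is a quaternary carbon, and C4, bonded to O9 and the oxazole ring, is a stereocentre as drawn.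

One level throughout, B3LYP-D3(BJ)/def2-SVP, gas phase, geometries and harmonic frequencies included; in this class two molecules meet at the saddle point; each barrier is taken from the separated molecules. No vibration is ever at rest; what all of them keep at absolute zero is the zero-point energy, and its change enters the barrier. +1.7 kcal/mol: that is the correction of this step, whose barrier is 8.5 kcal/mol in electronic energy and 10.2 kcal/mol with zero-point energy. +1.5 kcal/mol is the median correction over 491 of the class's steps, and +1.3 kcal/mol to +1.8 kcal/mol holds four in five of them; the step told here lies inside that range. Adding 1.5 kcal/mol to the electronic barrier of each of these steps gave the one with zero-point energy to within 0.3 kcal/mol in at least four cases in five: the margin to keep. For this step the sum is 10.0 kcal/mol, the computed barrier 10.2 kcal/mol: a gap of 0.2 kcal/mol, inside the margin. The def2-SVP basis is too small for the bonds of oxidised sulfur. B3LYP-D3(BJ)/def2-SVP puts this step's electronic barrier too low: on the same geometries ωB97M-V/def2-TZVP gives 20.6 kcal/mol.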